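The question is which atoms of the two molecules in this step join, and what the calculation gives for the step. The alkene `CO/[CH:9]=[CH:6]/[N+](=O)[O-]` carries a methoxy group on C9 and a nitro group on C6, and each of these two carbons bears one hydrogen. The ylide `[CH:3]#[N+:4][CH2-:7]` has C3, with one hydrogen, at one end and the methylene end C7 at the other, with N4 between them. The product is `CO[C@H:9]1[CH2:7][N:4]=[CH:3][C@@H:6]1[N+](=O)[O-]`.

The step drawn here, read from left to right, is a 1,3-dipolar cycloaddition of a nitrile ylide to an alkene.

In the ylide, C3 carries the triple bond to the central nitrogen, N4 bears a positive formal charge and C7 a negative one. In the alkene, C6 and C9 share a double bond. On the product side, C3-C6 is a new bond and C7-C9 is a new bond: two bonds form, each from one end of the ylide to one carbon of the alkene. C6-C9 drops to a single bond. The product ring has five atoms, four carbons and one nitrogen, and the triple bond of the ylide appears in it as a double bond. N4 has no formal charge in the product, and C7 is a methylene group of the ring. C6 and C9 each have a drawn stereo configuration in the product.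

Electronic energies in the gas phase are used throughout; one set of geometries, optimised at B3LYP-D3(BJ)/def2-SVP, serves both levels; by reaction energy is meant the difference between the separate, relaxed molecules of the two sides. The reaction energy of this step is -66.7 kcal/mol at M06-2X/def2-TZVP, -70.6 kcal/mol at ωB97M-V/def2-TZVP: a shift of -3.9 kcal/mol. In this class, with 262 steps counted, the same change of level shifts the reaction energy by -3.8 kcal/mol in the median, by -4.3 kcal/mol to -3.4 kcal/mol in eight of ten; among those counted, this step lies inside that span. On a further step of the class, the class's rule gives its reaction energy at ωB97M-V/def2-TZVP as the one at M06-2X/def2-TZVP less 3.8 kcal/mol, usually to within 0.5 kcal/mol, that span's farthest reach from its median; that margin is on the change of level alone. On this step: -66.7 kcal/mol less 3.8 kcal/mol gives -70.5 kcal/mol; the calculation at ωB97M-V/def2-TZVP has -70.6 kcal/mol, a gap of 0.1 kcal/mol, inside the margin.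

How often such an estimate holds was counted on some computed cases of the class; for further cases it may hold less often.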